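The ring of `O=[C:3]1[CH2:2][C:7](F)(F)[CH2:9]1` has four carbon atoms. C3 carries the carbonyl oxygen and C7 carries two fluorine atoms, and these two ring carbons have no bond to each other. Between them stand the methylene carbons C2 and C9, each bonded to both C3 and C7. Every atom of the ring is thus a reacting atom, and fluorine stands directly on one of them.

What must change? With its labels, the step is `O=[C:3]1[CH2:2][C:7](F)(F)[CH2:9]1>>O=[C:3]=[CH2:2].F[C:7](F)=[CH2:9]`. As drawn, from left to right, this step is a [2+2] cycloreversion of a cyclobutanone to a ketene and an alkene. The bonds C2-C7 and C9-C3 break. C2-C3 rises to a double bond, which gives the ketene with the oxygen on C3. C7-C9 rises to a double bond, which gives the alkene with both fluorine atoms on C7.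

How high is the saddle point between these two ends? One and the same saddle point can be quoted as several numbers, each of them correct. Which kind of energy is meant, counted from which zero, at which level and in which medium? One convention has to come first. Energies are given in electronic energy at ωB97M-V/def2-TZVP//B3LYP-D3(BJ)/def2-SVP in the gas phase and a barrier is counted from the reactant at its lowest located minimum, unless something else is named. In the calculation, the step has a barrier of 61.2 kcal/mol at ωB97M-V/def2-TZVP//B3LYP-D3(BJ)/def2-SVP in the gas phase, in electronic energy, above the reactant at its lowest located minimum.

What becomes of that figure when the structures stay and only the evaluation of their energy changes? On the geometries optimised at B3LYP-D3(BJ)/def2-SVP, the saddle point's and those of the minima on both sides, the barrier in electronic energy above the reactant at its lowest located minimum in the gas phase comes to 54.7 kcal/mol at B3LYP-D3(BJ)/def2-SVP, 55.1 kcal/mol at B3LYP/6-31G(d), 59.7 kcal/mol at PBE0-D3(BJ)/def2-SVP, 63.4 kcal/mol at ωB97X-D/def2-SVP and 61.2 kcal/mol at ωB97M-V/def2-TZVP. Each of these values can now be set against the level on which the geometries were optimised. Taking them in the order of that row, from B3LYP-D3(BJ)/def2-SVP to B3LYP/6-31G(d)//B3LYP-D3(BJ)/def2-SVP the barrier, counted from the reactant at its lowest located minimum, moves by 0.4 kcal/mol: the two values count as about the same; both barriers are in electronic energy in the gas phase. For the next one along, from B3LYP-D3(BJ)/def2-SVP to PBE0-D3(BJ)/def2-SVP//B3LYP-D3(BJ)/def2-SVP the barrier, counted from the reactant at its lowest located minimum, rises by 5.0 kcal/mol; both barriers are in electronic energy in the gas phase. For the one after it, from B3LYP-D3(BJ)/def2-SVP to ωB97X-D/def2-SVP//B3LYP-D3(BJ)/def2-SVP the barrier, counted from the reactant at its lowest located minimum, rises by 8.7 kcal/mol; both barriers are in electronic energy in the gas phase.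

One variation is left, the medium. How large is the shift once a continuum surrounds the molecule? Two solvents are on hand, each in two continuum models. For the first solvent, the barrier, counted from the reactant at its lowest located minimum, falls by 1.3 kcal/mol on the way from the gas phase into a conductor-like polarizable continuum model of acetonitrile, at B3LYP-D3(BJ)/def2-SVP, in electronic energy. In its second model, the barrier, counted from the reactant at its lowest located minimum, moves by 0.5 kcal/mol on the way from the gas phase into the SMD (solvation model based on density) continuum model of acetonitrile, at B3LYP-D3(BJ)/def2-SVP, in electronic energy: the two values count as about the same. Turning to the other solvent, the barrier, counted from the reactant at its lowest located minimum, moves by 0.5 kcal/mol on the way from the gas phase into a conductor-like polarizable continuum model of toluene, at B3LYP-D3(BJ)/def2-SVP, in electronic energy: the two values count as about the same. With its second model, the barrier, counted from the reactant at its lowest located minimum, rises by 1.1 kcal/mol on the way from the gas phase into the SMD (solvation model based on density) continuum model of toluene, at B3LYP-D3(BJ)/def2-SVP, in electronic energy.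

Where does the step lead, with `C=C=O` and `C=C(F)F` on the other side of the saddle point? The path has a 26.6 kcal/mol reaction energy at B3LYP-D3(BJ)/def2-SVP in the gas phase, in electronic energy, between the minima at the two ends of the path. The step has a 28.6 kcal/mol reaction energy at ωB97M-V/def2-TZVP//B3LYP-D3(BJ)/def2-SVP in the gas phase, in electronic energy, between the minima at the two ends of the path.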